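The reactant `N[C:2](=[O:4])[N:6]1N=[CH:5]1` carries a three-membered ring made of N6, a second nitrogen and C5. C5 is doubly bonded to that second nitrogen and bears one hydrogen. On N6 sits a carbonyl group, C2 with its oxygen O4, and C2 also holds an amino group. The product `N[c:2]1[o:4][cH:5]n[n:6]1` is a five-membered ring that contains C2, O4, C5 and both ring nitrogens, with the amino group still on C2.

Which bonds must change? The bond C5-N6 breaks, and a new bond C5-O4 forms. The reacting atoms C2, O4, C5 and N6 make up a ring of four atoms at the transition state.

What would one expect from the structures alone? The forecaster reasoned that opening the small ring and closing the five-membered one should release much energy. It reasoned that a step of this kind should have an early transition state. The forecaster thought that C5 would have to lose N6 and become electron-poor, and that only then would O4 close on it. The forecaster pictured a single saddle on the ring-opening side, and it expected a run through an opened region to come next, so that the path would have two stages. The forecaster judged that the carbonyl group on N6 should ease the opening, and it expected a barrier under that of an ordinary pericyclic reaction.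

What conventions are needed to follow the path? For the energies, unless something else is named, an energy here is an electronic energy at B3LYP-D3(BJ)/def2-SVP in the gas phase, and a barrier is counted from the minimum at the reactant end of the path. For the bonds, charges are IAO charges and bond orders are Wiberg bond orders in the IAO basis.

Where is the top of the path, and how do the two bonds at C5 stand there? The calculation gives that at 43% of the stretch of the path in which the bonds change the electronic energy at B3LYP-D3(BJ)/def2-SVP in the gas phase is 35.7 kcal/mol above the minimum at the reactant end of the path, with C5-O4 at 2.00 Å (bond order 0.29), C5-N6 at 1.91 Å (0.45).

How high is the climb? The calculation gives a barrier of 35.7 kcal/mol in electronic energy above the minimum at the reactant end of the path at B3LYP-D3(BJ)/def2-SVP in the gas phase. On the same geometries it gives a barrier of 34.7 kcal/mol in electronic energy above the minimum at the reactant end of the path at ωB97M-V/def2-TZVP//B3LYP-D3(BJ)/def2-SVP in the gas phase. On the height, the blind forecast of 17.0 kcal/mol for the barrier in electronic energy above the minimum at the reactant end of the path at B3LYP-D3(BJ)/def2-SVP in the gas phase came out 18.7 kcal/mol too low.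

Where does that place the saddle between the two ends? On this question, the blind forecast that the transition state would be early does not hold: judged by how far the bond changes have come, the transition state is central.

Do the two bonds at C5 change one by one? On the sequence, the forecast that C5-N6 would change before C5-O4 along the path holds: along the path C5-N6 changes before C5-O4.

Is there a separate stretch for each bond? On the shape of the path, the forecast that the path would run in two stages does not hold: along the path the bonds change in one stage.

What remains to look at is the product end, where O4 and C5 are the pair to watch and N6 has moved away from C5. The calculation gives that at 97% of the stretch of the path in which the bonds change the electronic energy at B3LYP-D3(BJ)/def2-SVP in the gas phase is -32.9 kcal/mol above the minimum at the reactant end of the path, with C5-O4 at 1.51 Å (bond order 0.92), C5-N6 at 2.15 Å (0.08).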